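What did the forecaster think on first seeing these two structures? Here they are: `O=C(NCCCCc1ccccc1)n1c2c(CC[N:4](C2)C)oc1=O.C[CH2:1][Br:5]>>C[N@+:4]1([CH2:1]C)CCc2oc(=O)n(C(=O)NCCCCc3ccccc3)c2C1.[Br-:5]`. The drawing shows a halide displacement at carbon by a tertiary amine. Look at the drawn atoms with me. N4 sits in a six-membered ring and carries a methyl group, and C1 is the methylene carbon of the bromoethane, bonded to Br5. N4-C1 forms and C1-Br5 breaks.

The forecaster thought that two neutral molecules would become a cation and an anion, and it reasoned that pulling those charges apart would be costly. What might add to that cost? The forecaster reasoned that the groups around N4 and the methyl group on C1 should raise the barrier. It reasoned that the ring carbon next to the fused ring should slightly weaken the nucleophile.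

What might pull the other way? The forecaster argued that the polar carbamate and the acyl urea could stabilize the separating charges. It reasoned that the hydrogen on the urea nitrogen of the flexible side chain could reach the departing bromide. The forecaster assumed that attraction between the large substrate and the bromoethane would offset part of the climb. The forecaster expected a barrier below that of small amines with a chloride leaving group, since bromide should leave more easily and a large substrate should help.

How far should the bonds stretch? The forecaster expected the carbon-bromine bond to be strongly stretched at the saddle point. It expected N4-C1 to stay longer there than in the product.

Now you can turn to the calculation. The origin of energies and geometries is OrbMol v2 (a neural network potential). The zero is the separate molecules, with gas-phase electronic energy, unless noted.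

How high does the barrier lie, then? The step faces a 25.5 kcal/mol barrier. The blind forecast of 20.0 kcal/mol for the barrier lay 5.5 kcal/mol too low. The path was traced from one initial conformer.

What does the transition state look like? You find N4-C1-Br5 at 157° at the saddle point. Charges and Wiberg bond orders were computed with GFN2-xTB. Where has the charge gone? The substrate has given up charge at the transition state, and the bromoethane has taken up charge at the transition state.

Take the forming bond. You read a bond order of 0.35 for N4-C1 at the saddle. For its length, the optimised structures have N4-C1 measuring 1.52 Å at the end of the path and N4-C1 at 1.99 Å at the transition state. The guess of 2.02 Å for N4-C1 came out 0.03 Å too long.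

And the bond that breaks? Here you find a bond order of 0.52 for C1-Br5. The calculation sets C1-Br5 at 1.95 Å in the path's first minimum beside a C1-Br5 separation of 2.56 Å at the saddle point. The forecast of 2.55 Å for C1-Br5 proved 0.01 Å too short. The potential was trained to match ωB97M-V in def2-TZVPD.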